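Three nitrogens stand in a row in `CC(=O)[N-:3]/[N+:4](C)=[N:7]/C`, and each carries something different. N3 at one end bears an acetyl group and the formal negative charge. N4 in the middle bears a methyl group and the formal positive charge, and a double bond joins it to N7. N7 at the other end bears the second methyl group. The partner is `CO[C:6](C)=[CH2:9]`, a carbon-carbon double bond with two different ends: C6 bears a methoxy group and a methyl group, while C9 is a methylene end.

The whole change as drawn is `CC(=O)[N-:3]/[N+:4](C)=[N:7]/C.CO[C:6](C)=[CH2:9]>>CO[C@@:6]1(C)[N:3](C(C)=O)[N:4](C)[N:7](C)[CH2:9]1`. Across the arrow, N3 becomes bonded to C6 and N7 becomes bonded to C9, so the nitrogen with the acetyl group goes to the carbon with the methoxy group, and the end nitrogen with the methyl group goes to the methylene end. Two bonds form, N3-C6 and N7-C9. The nitrogen-nitrogen double bond and the carbon-carbon double bond both become single bonds. The formal charges on N3 and N4 are gone in the product as drawn, which carries no formal charge on any atom. The acetyl group stays on N3, the methoxy group and its neighbouring methyl group stay on C6, and the methyl groups stay on N4 and N7. The product holds a five-membered ring of three nitrogens in an unbroken row and two carbons. The ring carbon bearing the methoxy group carries four different substituents and is drawn as one stereoisomer. Every atom of the two partners is present in the product.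

No structure was relaxed in a solvent: each number there rests on single points at the gas-phase geometries and is set against the gas phase; energies are electronic, at B3LYP-D3(BJ)/def2-SVP, the barrier counted from the complex of the two partners; 0.5 kcal/mol or less counts as about the same. For this endo saddle point the calculation finds a barrier of 17.7 kcal/mol in the gas phase. Endo and exo go by the alkene's methyl group here, and not by its ether group. The conductor-like model raises the barrier by 0.3 kcal/mol in acetonitrile and raises it by 0.2 kcal/mol in toluene: both count as about the same as in the gas phase. SMD raises the barrier by 0.2 kcal/mol in acetonitrile and lowers it by 0.5 kcal/mol in toluene: both count as about the same as in the gas phase. The two continuum models part most for toluene: SMD gives a barrier 0.7 kcal/mol lower than the conductor-like model. By charge is meant the IAO charge. The labelled atoms are N3, the nitrogen bearing the acetyl group, N4, the middle nitrogen, N7, the end nitrogen bearing a methyl group, C6, the carbon bearing the methoxy group, and C9, the methylene end; N7-C9 forms and N3-C6 forms, N7-N4 drops to a single bond and C9-C6 drops to a single bond. The labelled atoms bear 0.29 e less charge, whatever its sign, at the transition state than at the reactant end of the path. Of every 100 steps computed alike whose labelled atoms bear over 0.10 e less charge, signs aside, at the transition state, acetonitrile in the conductor-like model lowers the barrier in 31, leaves it about the same in 35 and raises it in 34: this step is one of the 35 with about the same barrier; in SMD acetonitrile leaves this step's barrier about the same.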